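On first sight of this step the forecaster thought of the tertiary carbon on the ether oxygen, and it thought that this carbon-oxygen bond should be the weak spot of the molecule. The step as drawn is this: `O=C(O)Cc1cnc([nH]c1=O)-[c:13]1[n:3][cH:11][c:6]([cH:7][c:5]1[O:1][C:8](C)([CH:4]=[CH2:9])C)C#N>>C(c1c([nH]c([C:13]2=[N:3][CH:11]=[C:6]([C@H:7]([C:5]2=[O:1])[CH2:9][CH:4]=[C:8](C)C)C#N)nc1)=O)C(=O)O`.

In kind, the step is the Claisen rearrangement of an allyl aryl ether.

Take the drawing piece by piece. The reactant carries a six-membered ring with one nitrogen in it. O1 sits on the ring carbon C5 and joins it to C8, which bears two methyl groups and the vinyl group C4-C9. On one side of C5 lies C13, which bears the second heterocycle and is bonded to N3. On the other side lies C7, which bears a hydrogen, and next to it comes C6 with the cyano group. C11 sits between C6 and N3. Two bonds are marked as changing: C9-C7 forms and C8-O1 breaks. In the product C7 carries both its hydrogen and the new side chain, and O1 is a carbonyl oxygen on C5. C4-C8 turns into a double bond there, while C9-C4 becomes a single bond. The ring of the product is drawn with double bonds at C6-C11 and N3-C13.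

The forecaster reasoned that the two methyl groups on C8 would weaken the bond to oxygen. It also expected them to help carry positive charge at that tertiary allylic carbon. The forecaster argued that the electron-poor ring with its cyano group would make the ring oxygen a better leaving fragment. The forecaster pictured a polar transition state, with one part like an allyl cation and one part like an aryloxide. Against this, the forecaster judged C7 a weaker nucleophile toward C9, but it thought a polar pairing with the allyl part should still work. The linear cyano group should add little hindrance next to C7. The forecaster concluded that the barrier should lie clearly below that of the unsubstituted allyl ether. For the geometry, the forecaster pictured a loose transition state, and it reasoned that the tertiary centre and the electron-poor ring should stretch both C8-O1 and C9-C7.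

Now the calculation. The source of both geometries and energies is OrbMol v2, which is a neural network potential. Gas-phase electronic energy is meant, measured from the minimum on the reactant side.

The step needs a 34.6 kcal/mol barrier. The blind forecast of 28.0 kcal/mol for the barrier lay 6.6 kcal/mol too low. For the step as a whole the computation gives a 12.8 kcal/mol reaction energy from the first minimum to the last. The path was followed from one initial conformer.

Next comes the saddle point itself, bond by bond. Wiberg bond orders stem from GFN2-xTB. The two bonds marked in the drawing stand there with C9-C7 with a bond order of 0.35 at the transition state and C8-O1 with a bond order of 0.18. Around the side chain and the oxygen, the same structure has C4-C8 with a bond order of 1.44, C9-C4 with a bond order of 1.45 and O1-C5 with a bond order of 1.55. On the ring carbons next to the oxygen-bearing centre it has C5-C7 with a bond order of 1.16, C5-C13 with a bond order of 1.10 and C7-C6 with a bond order of 1.23. The far side of the ring shows C6-C11 with a bond order of 1.46, C11-N3 with a bond order of 1.32 and N3-C13 with a bond order of 1.52.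

That leaves the distances. The reactant has a C8-O1 length of 1.47 Å in the path's first minimum, and the saddle point has C8-O1 measuring 2.27 Å in the transition state. The guess of 2.30 Å for C8-O1 proved 0.03 Å too long. For the new bond, the product has C9-C7 of length 1.56 Å at the product end, and the saddle point has C9-C7 at 2.16 Å in the transition state. The forecast of 2.50 Å for C9-C7 was 0.34 Å too long. The potential was fitted to ωB97M-V with def2-TZVPD. To agree with DFT on steps of this kind, the energy of the saddle point was lowered by three tenths of a kcal/mol.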